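Notes to self, starting at the reactant end, where nothing has changed yet. Two molecules sit side by side: `CC(N(C)N)[NH2:1]` and `[O:9]=[NH:4]`. The amine partner carries a primary amino group on the carbon that also holds a methyl group and the methylated hydrazine unit; N1 is the nitrogen of that amino group and H1 is one of its hydrogens. The small partner is just N4 doubly bonded to O9, with one hydrogen on N4. The product is `CC(N(C)N)[NH:1][NH:4][OH:9]`.

Reading the two drawings against each other gives the bookkeeping. N4-N1 forms. O9-H1 forms. N1-H1 breaks. N4-O9 drops to a single bond. So the amino nitrogen ends up attached to N4, and H1 ends up on oxygen. The reacting atoms N1, N4, O9 and H1 form a ring of four atoms at the transition state.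

Questions I want answered on the walk. Does the new nitrogen-nitrogen bond come along with the hydrogen shift, or one after the other? Where on the path does the transition state lie? How high is the climb?

Conventions, said once and then left alone: the bond orders are of Wiberg's kind, in the IAO basis. Also, unless something else is named, an energy here is an electronic energy at B3LYP-D3(BJ)/def2-SVP in the gas phase, and a barrier is counted from the complex of the two partners.

Stop one, with an eye on the distance between the two nitrogens and on whether H1 still belongs to N1. In the calculation, 25% into the stretch of the path in which the bonds change, the electronic energy at B3LYP-D3(BJ)/def2-SVP in the gas phase stands at 10.3 kcal/mol above the complex of the two partners; N4-N1 is 2.00 Å long (bond order 0.33), O9-H1 is 2.25 Å long (0.01), N1-H1 is 1.02 Å long (0.91).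

Next thing to look at is the hydrogen. It has to leave N1 and reach O9, so the pair of lengths around H1 is what to read at the following stop, alongside the nitrogen-nitrogen distance. The optimised path has this: 76% into that stretch the energy stands at 30.3 kcal/mol; N4-N1 is 1.48 Å long (bond order 0.95), O9-H1 is 1.53 Å long (0.24), N1-H1 is 1.13 Å long (0.65).

That stop is close to the top. Where exactly is the top? The computed answer is that the transition state comes at 77% of the stretch of the path in which the bonds change.

Now the sequence question, taking the new nitrogen-nitrogen bond against the new bond to oxygen. Along the path O9-H1 lags behind N4-N1. And the two bonds that share H1, how do they relate to each other? Along the path N1-H1 and O9-H1 change together.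

Last, the height of the climb. The path's own top corresponds to a barrier of 30.4 kcal/mol in electronic energy above the complex of the two partners at B3LYP-D3(BJ)/def2-SVP in the gas phase. Single points on the same geometries yield a barrier of 31.0 kcal/mol in electronic energy above the complex of the two partners at ωB97M-V/def2-TZVP//B3LYP-D3(BJ)/def2-SVP in the gas phase.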